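The bonds to make and to break are what a chemist looks for first in this drawing: `CO[c:9]1[cH:7][cH:4]oc(=O)[cH:8]1.C[C:1]#[C:6]Br>>CO[C:9]1=[CH:7][C@@H:4]2OC(=O)[C@H:8]1[C:6](Br)=[C:1]2C`. The step drawn here, read from left to right, is a Diels-Alder reaction of a 2-pyrone with an alkyne. Two bonds form, C8-C6 and C4-C1, and nothing has to be broken outright. The pyrone is a six-membered ring holding one ring oxygen and a lactone carbonyl, and the carbons C8, C9, C7 and C4 make up its diene, with C8-C9 and C7-C4 as the double bonds. Each end of that diene carries a hydrogen: C8 is attached to the carbonyl carbon, and C4 to the ring oxygen. A methoxy group sits on C9. The alkyne has bromine on C6 and a methyl group on C1. C8-C9 drops to a single bond, as does C7-C4, while C9-C7 rises to a double bond. C6-C1, triple in the alkyne, is a double bond in the product. There, C4 and C8 are bridgeheads joined by three two-atom bridges: C7 with C9, C6 with C1, and the ring oxygen with the carbonyl carbon. Each barrier stands above the separated molecules; barriers are told in electronic energy, at B3LYP-D3(BJ)/def2-SVP; the geometries are those optimised in the gas phase, and a solvent model enters by single-point energies on them. For this step the calculation gives a barrier of 23.2 kcal/mol in the gas phase and of 24.4 kcal/mol in a conductor-like polarizable continuum model of acetonitrile; the shift with the change of medium is +1.2 kcal/mol. Across the 389 steps counted in this class, this change of medium moves the barrier by +1.3 kcal/mol in the median; +0.4 kcal/mol to +2.2 kcal/mol covers eight of ten steps; this step, itself counted, lies within that span. Where a further step of this class comes in, the estimate of the barrier in the conductor-like model of acetonitrile is the value in the gas phase plus 1.3 kcal/mol, plus or minus 0.9 kcal/mol, the span's greatest distance from the median; the margin is on the shift alone, not on how true the continuum model is; with 0.9 kcal/mol of margin on 1.3 kcal/mol, eight cases of ten share the sign of the shift, while its size runs from +0.4 kcal/mol to +2.2 kcal/mol. This step's barrier by the rule is 23.2 kcal/mol plus 1.3 kcal/mol, which is 24.5 kcal/mol, beside 24.4 kcal/mol computed in the conductor-like model of acetonitrile; the two lie 0.1 kcal/mol apart, inside the margin; with nothing added the gap would be 1.2 kcal/mol.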